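`[BH3-:4][NH3+:3].Cc1ccc(/[CH:6]=[N:2]/C)cc1>>[BH2:4][NH2:3].Cc1ccc([CH2:6][NH:2]C)cc1`

`[BH3-:4][NH3+:3].C/[CH:6]=[N:2]/C>>[BH2:4][NH2:3].C[CH2:6][NH:2]C`

The two reactions shown share their class: either one, taken from left to right as drawn, is a transfer of two hydrogens from an amine borane to an imine.

One group separates the two reactions: the group on C6 is a 4-methylphenyl ring in the 4-methylphenyl member and a methyl group in the methyl member. The left-hand side of each reaction holds two molecules, the amine borane and an imine with its C6-N2 double bond. In the amine borane, B4 and N3 carry formal charges, H4 stands on B4 and H3 stands on N3. The right-hand side of each reaction also holds two molecules: the amine borane stripped of H4 and H3, with B4 and N3 now uncharged, and a secondary amine. The right-hand side has two bonds that the left-hand side lacks, H4-C6 and H3-N2. Two bonds are gone, B4-H4 and H3-N3. C6-N2 drops to a single bond. On both sides the changed group stands directly on C6, an atom whose bonds change, and it is one atom away from N2. In the 4-methylphenyl member a ring carbon is joined to C6, and the ring's methyl stands further off, at the ring position opposite that carbon. In the methyl member the methyl carbon itself is joined to C6.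

Which member has the lower, that is the more negative, reaction energy is said only for differences above 1.0 kcal/mol; right-hand side less left-hand side, taken between the separate, relaxed molecules of the two sides: that is either member's reaction energy; only the medium changes; the reaction energies stay electronic and at B3LYP-D3(BJ)/def2-SVP; the four numbers rest on the structures optimised in the gas phase.

In the gas phase, -23.1 kcal/mol is computed as the reaction energy of the 4-methylphenyl member, -26.5 kcal/mol as that of the methyl member; the methyl member's reaction energy is the lower of the two, by 3.4 kcal/mol.

The reaction energies in a conductor-like polarizable continuum model of toluene are -16.9 kcal/mol (the 4-methylphenyl member) and -20.1 kcal/mol (the methyl member), so that the methyl member lies 3.2 kcal/mol lower.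

The methyl member's reaction energy less the 4-methylphenyl member's equals the energy of an exchange on paper, in which the methyl member's reaction runs forwards and the 4-methylphenyl member's backwards.

The step from the gas phase to the conductor-like model of toluene changes the reaction energy of the 4-methylphenyl member by +6.2 kcal/mol and that of the methyl member by +6.4 kcal/mol; the difference was -3.4 kcal/mol and becomes -3.2 kcal/mol: a change of 0.2 kcal/mol.

From 125 reactions of this class 151 pairs were formed and counted: the median shift of a reaction energy is 6.0 kcal/mol in size, the median change of a difference 0.3 kcal/mol; eight in ten differences change by 0.6 kcal/mol or less; a lower member can be named in the gas phase in 95 pairs: in the conductor-like model of toluene the same member is lower in 93, the other in none, and the call is too close in 2; this pair was itself counted.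

In the case of one more pair from this class, take the difference in the conductor-like model of toluene to be its value in the gas phase: within 0.6 kcal/mol of that value eight times out of ten; in 93 of the 95 ranked pairs the lower member stays the same; for a single reaction energy the median shift is 6.0 kcal/mol, two times the difference's 0.3 kcal/mol or more; whether the continuum model is right in itself, these counts do not say.

Carried over unchanged, this pair's difference would be off by 0.2 kcal/mol, within the 0.6 kcal/mol allowed; the methyl member stays the lower member, in the gas phase and in the conductor-like model of toluene.

How often such an estimate holds was counted on some computed cases of the class; for further cases it may hold less often.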